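`Cl/[CH:2]=[CH:1]/[CH:8]=[CH2:6].COC(=O)[CH:3]=[CH2:9]`

Which quantities change along with the barrier when the group on the diene of this ring closure is swapped?

One position varies, C2, and five groups are tried there: chloro, acetoxy, cyano, methylthio and methyl. C2 is a terminal carbon of the diene, and the rest of the reaction stays the same from member to member. Let us begin with the structures, as you can do this part with a pencil. The chloro member, written with its labels, is `Cl/[CH:2]=[CH:1]/[CH:8]=[CH2:6].COC(=O)[CH:3]=[CH2:9]>>COC(=O)[C@H:3]1[CH2:6][CH:8]=[CH:1][C@@H:2](Cl)[CH2:9]1`. Read it atom by atom. The diene runs C2, C1, C8, C6, with double bonds between C2 and C1 and between C8 and C6. The alkene `[CH2:9]=[CH:3]C(=O)OC` has C3, which bears the ester group, and the methylene carbon C9. Two bonds form in every member: C6-C3 and C2-C9. C8-C1 rises to a double bond, while C6-C8, C1-C2 and C3-C9 each drop to a single bond. At the transition state the reacting atoms form a ring of six atoms in all five members. The product `COC(=O)[C@H:3]1[CH2:6][CH:8]=[CH:1][C@@H:2](Cl)[CH2:9]1` holds a six-membered ring in which C9 stands between C2 and C3, the carbons that carry the chloro group and the ester group.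

Now the part that differs. The other four dienes are `[CH2:6]=[CH:8]/[CH:1]=[CH:2]/OC(C)=O`, `[CH2:6]=[CH:8]/[CH:1]=[CH:2]/C#N`, `[CH2:6]=[CH:8]/[CH:1]=[CH:2]/SC` and `[CH2:6]=[CH:8]/[CH:1]=[CH:2]/C`, for acetoxy, cyano, methylthio and methyl. In each of them the group stands directly on C2, one of the two diene carbons that takes up a new bond. C6, at the other end of the diene, carries hydrogens alone. A useful way to sort the members is by the atom bonded to C2. Chlorine holds that place in the chloro member, oxygen in the acetoxy member and sulfur in the methylthio member. Carbon holds it in the cyano and methyl members, and those two differ in what lies beyond that carbon: a nitrogen on a triple bond in the one, three hydrogens in the other. The acetoxy oxygen leads on to a carbonyl carbon, and the methylthio sulfur to a methyl carbon.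

That leaves us with questions to work through. How high is the barrier for each group? Do the two groups bonded through carbon land together? And which other quantity changes from member to member?

Every energy from here on keeps one convention: the level is ωB97M-V/def2-TZVP//B3LYP-D3(BJ)/def2-SVP in the gas phase and the energies are given in electronic energy, unless something else is named; a barrier is counted from the separated molecules. Start with chlorine beside oxygen on C2: the barrier in electronic energy above the separated molecules at ωB97M-V/def2-TZVP//B3LYP-D3(BJ)/def2-SVP in the gas phase for the chloro member, 17.3 kcal/mol, is higher than that for the acetoxy member, 15.8 kcal/mol. Now put a carbon beside a sulfur: the barrier in electronic energy above the separated molecules at ωB97M-V/def2-TZVP//B3LYP-D3(BJ)/def2-SVP in the gas phase for the cyano member, 17.4 kcal/mol, and that for the methylthio member, 16.8 kcal/mol, are about the same. The methyl member, the second group bonded through carbon, comes with a barrier of 17.3 kcal/mol in electronic energy above the separated molecules at ωB97M-V/def2-TZVP//B3LYP-D3(BJ)/def2-SVP in the gas phase for the methyl member. The whole spread in the calculation comes to a range of 1.6 kcal/mol between the lowest and the highest value of the barrier in electronic energy above the separated molecules at ωB97M-V/def2-TZVP//B3LYP-D3(BJ)/def2-SVP in the gas phase in the series.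

Does the reaction energy change along with the barrier? Here are the five side by side: in rising order of the reaction energy in electronic energy between the separate, relaxed molecules of the two sides at ωB97M-V/def2-TZVP//B3LYP-D3(BJ)/def2-SVP in the gas phase: the acetoxy member, -47.7 kcal/mol, and the chloro member, -47.5 kcal/mol, about the same; the methylthio member, -45.6 kcal/mol, and the methyl member, -45.2 kcal/mol, about the same; the cyano member, -44.0 kcal/mol.

Let us turn from the two sides of the reaction to the transition state itself. The measure for this is bond order, and the bond orders are of Wiberg's kind, in the IAO basis, at B3LYP-D3(BJ)/def2-SVP. How far have the two new bonds come at the top of the barrier? The transition state is early in all five members. Take the chloro member bond by bond: C6-C3 has made 30% of its change in bond order at the transition state of the chloro member, and C2-C9 has made 40% of its change in bond order. On average the two forming bonds stand at 35% of their change in bond order. Moving on to oxygen and the cyano carbon, on average the two forming bonds stand at 34% of their change in bond order at the transition state of the acetoxy member, and on average the two forming bonds stand at 36% of their change in bond order at the transition state of the cyano member. In the two remaining members, on average the two forming bonds stand at 37% of their change in bond order at the transition state of the methylthio member, and on average the two forming bonds stand at 35% of their change in bond order at the transition state of the methyl member.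

One quantity is left to ask about: how evenly do C6-C3 and C2-C9 change? The calculation arrives at a synchronicity of 0.85 at the transition state of the chloro member, a synchronicity of 0.87 at the transition state of the acetoxy member and a synchronicity of 0.92 at the transition state of the cyano member. Beside these stand a synchronicity of 0.90 at the transition state of the methylthio member and a synchronicity of 0.82 at the transition state of the methyl member.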